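A: Start from the drawing, `c1ccc(C/[CH:5]=[CH:2]\[O:3][CH2:4][CH:7]=[CH2:9])cc1`. C5 carries a benzyl group and is doubly bonded to C2. C2 is bound to the ether oxygen O3, on the same side of the double bond as the benzyl group. O3 carries an unsubstituted allyl group made of C4, C7 and C9.

B: Which bonds have to change to reach `c1ccc(C[C@@H:5]([CH2:9][CH:7]=[CH2:4])[CH:2]=[O:3])cc1`?

A: C5-C9 forms and O3-C4 breaks. C2-O3 rises to a double bond, and so does C4-C7. C5-C2 drops to a single bond, as does C7-C9. The reacting atoms make a ring of six at the transition state, in the chair shape.

B: What would one say before any number?

A: The forecaster reasoned that an enol ether becomes an aldehyde, trading a carbon-carbon pi bond for a stronger carbon-oxygen pi bond. It reasoned that exchanging the sigma bonds should cost next to nothing, so the step should release energy. For the barrier, the forecaster thought that the cis benzyl group would sit pseudoaxial in the chair and add some cost. It mistakenly expected the neighbouring ring to steady the character developing at C5, though a saturated carbon keeps the ring out of conjugation with C5; on that premise, the barrier should stay near that of the parent system.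

B: Fix the convention.

A: Throughout, the level is ωB97M-V/def2-TZVP//B3LYP-D3(BJ)/def2-SVP in the gas phase and the energies are given in electronic energy, unless something else is named; a barrier is counted from the reactant at its lowest located minimum. For this saddle point the calculation gives a barrier of 31.2 kcal/mol in electronic energy above the reactant at its lowest located minimum at ωB97M-V/def2-TZVP//B3LYP-D3(BJ)/def2-SVP in the gas phase.

B: And against the blind number?

A: The blind forecast of 28.0 kcal/mol for the barrier in electronic energy above the reactant at its lowest located minimum at ωB97M-V/def2-TZVP//B3LYP-D3(BJ)/def2-SVP in the gas phase came out 3.2 kcal/mol too low.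

B: Now the reaction energy.

A: There, the blind forecast of -20.0 kcal/mol for the reaction energy in electronic energy between the separate, relaxed molecules of the two sides at ωB97M-V/def2-TZVP//B3LYP-D3(BJ)/def2-SVP in the gas phase came out 0.7 kcal/mol too low, which counts as a hit.

B: Then walk through the kinds of energy.

A: With vibrations included, going from electronic energy to electronic energy with zero-point energy at B3LYP-D3(BJ)/def2-SVP in the gas phase moves the barrier, counted from the reactant at its lowest located minimum, by 1.0 kcal/mol, which counts as about the same. The enthalpy of activation is the enthalpy of the transition state minus that of the reactant, thermal terms included. For it, going from electronic energy to enthalpy at B3LYP-D3(BJ)/def2-SVP in the gas phase lowers the barrier, counted from the reactant at its lowest located minimum, by 1.6 kcal/mol.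

B: And the free energy?

A: The harmonic treatment yields a barrier of 31.9 kcal/mol in free energy (harmonic, 1 atm) above the reactant at its lowest located minimum at ωB97M-V/def2-TZVP//B3LYP-D3(BJ)/def2-SVP in the gas phase. With the low modes treated after Grimme one obtains a barrier of 31.2 kcal/mol in free energy (low modes after Grimme, 1 atm) above the reactant at its lowest located minimum at ωB97M-V/def2-TZVP//B3LYP-D3(BJ)/def2-SVP in the gas phase. For the other standard state, going from electronic energy to free energy (harmonic, 1 M) at B3LYP-D3(BJ)/def2-SVP in the gas phase moves the barrier, counted from the reactant at its lowest located minimum, by 0.7 kcal/mol, which counts as about the same.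

B: Is there another starting point for the count?

A: Yes, the path's own end, which leaves a barrier of 31.1 kcal/mol in electronic energy above the minimum at the reactant end of the path at ωB97M-V/def2-TZVP//B3LYP-D3(BJ)/def2-SVP in the gas phase.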